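`Fc1ccc(/[CH:9]=[CH:7]\[O:6][CH2:1][C:5]#[CH:3])cc1`

The ring of atoms in which the bonds change runs through C9, C7, O6, C1, C5 and C3, six atoms at the saddle point of the step `Fc1ccc(/[CH:9]=[CH:7]\[O:6][CH2:1][C:5]#[CH:3])cc1>>Fc1ccc([C@H:9]([CH:3]=[C:5]=[CH2:1])[CH:7]=[O:6])cc1`. As drawn, from left to right, this step is a propargyl Claisen-type [3,3]-sigmatropic rearrangement to an allene.

In the reactant the same atoms lie in an open chain, in that order. C9 and C7 are the two carbons of an alkene, and each has one hydrogen. C9 carries a para-fluorophenyl group, with the fluorine opposite the point of attachment on the benzene ring, and C7 carries O6. O6 is an ether oxygen whose other neighbour is C1, a methylene carbon. C1 is joined to C5, the internal carbon of a terminal alkyne, and C3 is the outer carbon of that alkyne, with one hydrogen as its sole substituent. Among the six reacting atoms, the para-fluorophenyl group on C9 is the one substituent other than hydrogen; the fluorine itself is bonded to no reacting atom.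

The drawn structures give the connectivity at the two ends of the step, and they are read here for that alone. Across the arrow, the two ends of the chain meet: C9-C3 forms, a new carbon-carbon bond. The chain is cut at its middle: O6-C1 breaks. On one side of that cut, C7-O6 rises to a double bond, and C9-C7 drops to a single bond. C7 is then an aldehyde carbon that keeps its hydrogen. On the other side, C1-C5 rises to a double bond, and C5-C3 drops from the triple bond of the reactant to a double bond.

The three carbons C3, C5 and C1 make up the allene of the product, with C5 at its centre and bearing no hydrogen, C3 bearing one hydrogen, and C1 as a methylene end. C9 has four different substituents in the product: its hydrogen, the para-fluorophenyl group, the aldehyde carbon C7 and the allene carbon C3. The product is drawn with one configuration at C9.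

At B3LYP-D3(BJ)/def2-SVP in the gas phase: electronic energies, counted from the minimum at the reactant end of the path; a bond's progress is the share made of its change in Wiberg bond order between the path's two ends. The step has a barrier of 27.6 kcal/mol and a reaction energy of -18.7 kcal/mol. At the saddle point C9-C3 measures 2.37 Å (bond order 0.25) and O6-C1 measures 1.92 Å (bond order 0.43). At the saddle point the two forming and breaking bonds have come 40% of their way on the mean; its class, 206 steps computed alike, has a median of 39%, with eight of ten from 35% to 40%: this step lies at the upper edge of that span, within a point of its end. Cut in two at their median reaction energy, -23.6 kcal/mol, these steps part so: the more downhill half has its saddle points at a median of 38%, the other half at 40%: in this class the bonds have come less far at the saddle points of the more downhill steps; this step is of the less downhill half. Its class beside two others computed alike, in the order of their median reaction energies; each gives that median and the median of how far the bonds have come at the saddle points: a Diels-Alder reaction with an alkyne as the dienophile, 78 steps: -54.9 kcal/mol, 29%; this step's class, 206 steps: -23.6 kcal/mol, 39%; a [3,3]-sigmatropic shift of an allylic azide (Winstein rearrangement), 72 steps: +3.5 kcal/mol, 52%. In this step's class the bonds have come within 4 points of the class's median in eight of ten or more of the steps: so much to allow for on a next step of the class; less far the more downhill that next step is.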